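`FC(F)[CH2:4][OH:9].C/[N:1]=[CH:3]/CC1CCC1`

Let us begin with what sits where on the board. C4 carries O9, which bears H9, and C4 also carries H4 and a difluoromethyl group. The two fluorine atoms stand on the carbon next to C4, and that carbon also bears a hydrogen. On the other molecule, N1 bears a methyl group and is joined by a double bond to C3. C3 carries a methylene group that leads on to a saturated ring. Here is the step as we draw it: `FC(F)[CH2:4][OH:9].C/[N:1]=[CH:3]/CC1CCC1>>FC(F)[CH:4]=[O:9].C[NH:1][CH2:3]CC1CCC1`. The step drawn here, read from left to right, is an uncatalysed transfer of two hydrogens from an alcohol to an imine.

Reading the two sides against each other, H4-C4 breaks and H4-C3 forms. O9-H9 breaks and H9-N1 forms. C4-O9 rises to a double bond and C3-N1 drops to a single bond.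

What should we look for along the way? The forecaster reasoned that the difluoromethyl group would make the proton on O9 acidic and would ease its transfer to N1. It reasoned that the same group would make the departure of H4 from C4 harder. From the structures one would then expect H9 to settle on N1 first, and H4 would move to C3 only after that. The forecaster concluded that O9-H9 would change before H4-C3. The forecaster judged that the transition state would be late and that the path would run in two stages. The forecaster expected the eased proton transfer and the harder hydride transfer to offset each other in the barrier.

We turn now to the path itself, starting from the reactant end. For all that comes, energies are given in electronic energy at B3LYP-D3(BJ)/def2-SVP in the gas phase and a barrier is counted from the complex of the two partners, unless something else is named. The charges are IAO charges and the bond orders are of Wiberg's kind, in the IAO basis.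

Where does the transition state lie? 45% of the stretch of the path in which the bonds change lies before the transition state. We keep our eyes on H9 and H4: 45% into the stretch of the path in which the bonds change, the electronic energy at B3LYP-D3(BJ)/def2-SVP in the gas phase stands at 33.1 kcal/mol above the complex of the two partners; H4-C3 is 1.54 Å long (bond order 0.31), H9-N1 is 1.09 Å long (0.70), H4-C4 is 1.27 Å long (0.59), O9-H9 is 1.53 Å long (0.19). How far the four bonds stand is the next matter on the board. The blind forecast that the transition state would be late does not hold: at the transition state the four forming and breaking bonds stand, on average, at 55% of their change in bond order; under 40% counts as early and over 60% as late, so it is central; the per cent of the stretch measures something else, the place on the way.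

How high is the climb? We have a barrier of 38.8 kcal/mol in electronic energy above the complex of the two partners at ωB97M-V/def2-TZVP//B3LYP-D3(BJ)/def2-SVP in the gas phase. Beside it stands a barrier of 33.1 kcal/mol in electronic energy above the complex of the two partners at B3LYP-D3(BJ)/def2-SVP in the gas phase. The blind forecast of 37.0 kcal/mol for the barrier in electronic energy above the complex of the two partners at B3LYP-D3(BJ)/def2-SVP in the gas phase was 3.9 kcal/mol too high.

Now the two hydrogens in turn. Do the bonds at N1 and C3 change together or one after the other? Along the path H4-C3 lags behind H9-N1. On the side of H9, O9-H9 has made half of its change by 31% of the stretch of the path in which the bonds change, and H9-N1 has made half of its change by 31% of that stretch. On the side of H4, H4-C4 has made half of its change by 53% of that stretch, and H4-C3 has made half of its change by 55% of that stretch. The blind forecast that O9-H9 would change before H4-C3 along the path has the numbers leaning in its favour: they put O9-H9 ahead, though not by enough on every measure for a firm call. As for the shape of the whole profile, the forecast that the path would run in two stages does not hold: the path runs in one stage.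

We stop once more at H4, C3 and C4: 74% into the stretch of the path in which the bonds change, the electronic energy at B3LYP-D3(BJ)/def2-SVP in the gas phase stands at 23.9 kcal/mol above the complex of the two partners; H4-C3 is 1.17 Å long (bond order 0.75), H9-N1 is 1.02 Å long (0.83), H4-C4 is 1.66 Å long (0.17), O9-H9 is 1.74 Å long (0.07). From the point at 74% of that stretch the energy has 10.0 kcal/mol yet to fall to the minimum at the product end of the path. The calculation finds a reaction energy of 13.9 kcal/mol in electronic energy between the minima at the two ends of the path at B3LYP-D3(BJ)/def2-SVP in the gas phase.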